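We have one bond to make and one to break: in `N#Cc1cccc(/[C:7]([CH:10]=[CH2:1])=[CH:9]/[CH:4]=[CH:5]\[CH3:3])c1>>N#Cc1cccc([C:7](=[CH:10]/[CH3:1])/[CH:9]=[CH:4]\[CH:5]=[CH2:3])c1`, H3-C1 forms and H3-C3 breaks.

The step drawn here, read from left to right, is a [1,7]-sigmatropic hydrogen shift.

Let us walk the chain on the board. C3 is the methyl carbon at one end, C1 is the methylene end at the other, and between them stand C5, C4, C9, C7 and C10, with the aryl group and its cyano substituent on C7 on both sides. The drawings also settle the rest of the bookkeeping. C3-C5 rises to a double bond. C4-C9 rises to a double bond. C7-C10 rises to a double bond. C5-C4 drops to a single bond. C9-C7 drops to a single bond. C10-C1 drops to a single bond.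

We optimise the saddle point and the minima on both sides at B3LYP-D3(BJ)/def2-SVP, and every other level today is a single point on those geometries. How high is the barrier for carrying H3 from C3 to C1? What energy lies between the two sides? And how far do these numbers differ from level to level?

The level is B3LYP-D3(BJ)/def2-SVP in the gas phase and the energies are given in electronic energy, unless something else is named; a barrier is counted from the reactant at its lowest located minimum. The calculation gives a 21.7 kcal/mol barrier in electronic energy above the reactant at its lowest located minimum at B3LYP-D3(BJ)/def2-SVP in the gas phase. For the two sides of the step, we write down a 1.4 kcal/mol reaction energy in electronic energy between the separate, relaxed molecules of the two sides at B3LYP-D3(BJ)/def2-SVP in the gas phase.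

What do the other levels make of this saddle point? The next single point yields a 24.8 kcal/mol barrier in electronic energy above the reactant at its lowest located minimum at B3LYP/6-31G(d)//B3LYP-D3(BJ)/def2-SVP in the gas phase. Beside that barrier we note a 2.3 kcal/mol reaction energy in electronic energy between the separate, relaxed molecules of the two sides at B3LYP/6-31G(d)//B3LYP-D3(BJ)/def2-SVP in the gas phase. In electronic energy in the gas phase, the change from B3LYP-D3(BJ)/def2-SVP to B3LYP/6-31G(d)//B3LYP-D3(BJ)/def2-SVP raises the barrier, counted from the reactant at its lowest located minimum, by 3.1 kcal/mol.

We turn now to a pair of levels. The first of the pair yields a 20.0 kcal/mol barrier in electronic energy above the reactant at its lowest located minimum at PBE0-D3(BJ)/def2-SVP//B3LYP-D3(BJ)/def2-SVP in the gas phase. For the two sides it offers a 1.4 kcal/mol reaction energy in electronic energy between the separate, relaxed molecules of the two sides at PBE0-D3(BJ)/def2-SVP//B3LYP-D3(BJ)/def2-SVP in the gas phase. In electronic energy in the gas phase, the change from B3LYP-D3(BJ)/def2-SVP to PBE0-D3(BJ)/def2-SVP//B3LYP-D3(BJ)/def2-SVP lowers the barrier, counted from the reactant at its lowest located minimum, by 1.7 kcal/mol. The second of the pair yields a 21.6 kcal/mol barrier in electronic energy above the reactant at its lowest located minimum at PBE0-D3(BJ)/def2-TZVP//B3LYP-D3(BJ)/def2-SVP in the gas phase. Its entry for the two sides is a 1.5 kcal/mol reaction energy in electronic energy between the separate, relaxed molecules of the two sides at PBE0-D3(BJ)/def2-TZVP//B3LYP-D3(BJ)/def2-SVP in the gas phase. In electronic energy in the gas phase, the change from B3LYP-D3(BJ)/def2-SVP to PBE0-D3(BJ)/def2-TZVP//B3LYP-D3(BJ)/def2-SVP moves the barrier, counted from the reactant at its lowest located minimum, by 0.1 kcal/mol, which counts as about the same.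

That leaves two names on the board, and we put the same questions to each in turn. From the first we write down a 25.3 kcal/mol barrier in electronic energy above the reactant at its lowest located minimum at ωB97X-D/6-311+G(d,p)//B3LYP-D3(BJ)/def2-SVP in the gas phase. Next to it goes a 0.8 kcal/mol reaction energy in electronic energy between the separate, relaxed molecules of the two sides at ωB97X-D/6-311+G(d,p)//B3LYP-D3(BJ)/def2-SVP in the gas phase. In electronic energy in the gas phase, the change from B3LYP-D3(BJ)/def2-SVP to ωB97X-D/6-311+G(d,p)//B3LYP-D3(BJ)/def2-SVP raises the barrier, counted from the reactant at its lowest located minimum, by 3.6 kcal/mol. From the second we write down a 27.7 kcal/mol barrier in electronic energy above the reactant at its lowest located minimum at ωB97M-V/def2-TZVP//B3LYP-D3(BJ)/def2-SVP in the gas phase. Next to it goes a 0.8 kcal/mol reaction energy in electronic energy between the separate, relaxed molecules of the two sides at ωB97M-V/def2-TZVP//B3LYP-D3(BJ)/def2-SVP in the gas phase. In electronic energy in the gas phase, the change from B3LYP-D3(BJ)/def2-SVP to ωB97M-V/def2-TZVP//B3LYP-D3(BJ)/def2-SVP raises the barrier, counted from the reactant at its lowest located minimum, by 5.9 kcal/mol.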